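`C=C[C:1](=C)[C:5](=[O:4])[NH:8]C`

Bonds to sort out here: N8-C1, C5-C1, N8-C5 and C5-O4, all in `C=C[C:1](=C)[C:5](=[O:4])[NH:8]C>>[O+:4]#[C-:5].C=C[C:1](=C)[NH:8]C`. The steps classed with this one are steps that start from one molecule, taken from a public data set and computed anew; they share one pattern of bonds with it: a carbon-nitrogen bond forms, a carbon-carbon bond breaks, a carbon-nitrogen bond breaks and a carbon-oxygen double bond becomes a triple bond. Of a structure only the changing bonds, and which of them have an atom in common, decide on membership; 10 non-hydrogen atoms is the largest member's size. The reactant `C=C[C:1](=C)[C:5](=[O:4])[NH:8]C` is a secondary amide built on a diene. C5 is the carbonyl carbon: it carries O4 through a double bond, and its two single bonds run to C1 and N8. N8 bears a methyl group and one hydrogen besides C5. C1 is an inner carbon of the diene: it carries a methylene end through a double bond, a vinyl group through a single bond, and C5. The one reactant gives two products. N8-C1 forms. C5-C1 breaks and N8-C5 breaks, which leaves C5 bonded to O4 alone. C5-O4 rises to a triple bond. At the saddle point three of the four labelled atoms form a ring, and the other one lies outside it. The products are carbon monoxide, `[C-:5]#[O+:4]`, drawn with a positive charge on O4 and a negative charge on C5, and `C=C[C:1](=C)[NH:8]C`, an amine in which N8 now stands directly on C1 of the diene. B3LYP-D3(BJ)/def2-SVP, gas phase, for energies, geometries and harmonic frequencies alike; in this class one molecule passes through the saddle point, and both barriers count from the minimum at the reactant end of the path. Zero-point energy is what a molecule's vibrations keep at absolute zero; a barrier takes in its change from starting point to saddle point. In electronic energy the barrier is 91.4 kcal/mol, with zero-point energy 87.9 kcal/mol: this step's correction comes to -3.5 kcal/mol. 61 of this class's steps give a median correction of -3.0 kcal/mol; their middle four fifths span -3.6 kcal/mol to -2.3 kcal/mol; the step told here lies inside that range. With only the electronic barrier of a further step in hand: take off 3.0 kcal/mol, keep 0.7 kcal/mol as margin; at least four of five counted steps lay inside. Tried on this step: 91.4 kcal/mol with 3.0 kcal/mol taken off comes to 88.4 kcal/mol; the calculation gives 87.9 kcal/mol: 0.5 kcal/mol off, inside the margin.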